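Start with what is drawn. The diene `CO[C:3]1=[CH:7]C[CH:2]=[CH:9]1` is a five-membered ring with a methoxy group on C3, an inner carbon of the diene unit C7, C3, C9, C2, and one methylene group joining C7 and C2. The partner `O=C/[CH:6]=[CH:5]/Cl` carries the aldehyde group on C6 and chlorine on C5. C7-C5 forms and C2-C6 forms, while C3-C9 rises to a double bond. C7-C3, C9-C2 and C5-C6 each drop to a single bond. The product is the bicycle `COC1=C[C@H]2C[C@@H]1[C@H](Cl)[C@H]2C=O`. At the endo transition state the reacting atoms form a ring of six atoms, with the enal s-cis.

The forecaster reasoned that the methoxy oxygen should make the ring diene more nucleophilic, and that a diene locked in a ring would pay no conformational price. It reasoned that the aldehyde and the chlorine should both make the alkene more electrophilic, so that the barrier would be lowered by the polarity match. For the reaction energy the forecaster argued that trading two pi bonds for two sigma bonds should release much energy, and that the lost conjugation of the aldehyde and the changed position of the chlorine would take some of it back.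

A word on bookkeeping: unless something else is named, an energy here is an electronic energy at ωB97M-V/def2-TZVP on geometries from B3LYP-D3(BJ)/def2-SVP in the gas phase, and a barrier is counted from the separated molecules. For this pair the calculation finds a barrier in electronic energy above the separated molecules at ωB97M-V/def2-TZVP//B3LYP-D3(BJ)/def2-SVP in the gas phase that comes to 8.4 kcal/mol. On that height, the blind forecast of 15.0 kcal/mol for the barrier in electronic energy above the separated molecules at ωB97M-V/def2-TZVP//B3LYP-D3(BJ)/def2-SVP in the gas phase was 6.6 kcal/mol too high. The product side comes with a reaction energy of -32.2 kcal/mol in electronic energy between the separate, relaxed molecules of the two sides at ωB97M-V/def2-TZVP//B3LYP-D3(BJ)/def2-SVP in the gas phase. The blind forecast of -34.0 kcal/mol for the reaction energy in electronic energy between the separate, relaxed molecules of the two sides at ωB97M-V/def2-TZVP//B3LYP-D3(BJ)/def2-SVP in the gas phase was 1.8 kcal/mol too low, which counts as a hit.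

Now the same saddle point in other kinds of energy. Next in line is a barrier in electronic energy with zero-point energy above the separated molecules at ωB97M-V/def2-TZVP//B3LYP-D3(BJ)/def2-SVP in the gas phase that comes to 10.4 kcal/mol. Then comes a barrier in enthalpy above the separated molecules at ωB97M-V/def2-TZVP//B3LYP-D3(BJ)/def2-SVP in the gas phase that comes to 9.6 kcal/mol. The harmonic treatment yields a barrier in free energy (harmonic, 1 atm) above the separated molecules at ωB97M-V/def2-TZVP//B3LYP-D3(BJ)/def2-SVP in the gas phase that comes to 24.2 kcal/mol. In the treatment after Grimme, the entropy of each vibration lies between that of a harmonic oscillator and that of a free rotor, closer to the rotor the softer the vibration, while zero-point energy and enthalpy stay harmonic. With it the calculation has a barrier in free energy (low modes after Grimme, 1 atm) above the separated molecules at ωB97M-V/def2-TZVP//B3LYP-D3(BJ)/def2-SVP in the gas phase that comes to 24.4 kcal/mol. Changing the standard state leads to a barrier in free energy (low modes after Grimme, 1 M) above the separated molecules at ωB97M-V/def2-TZVP//B3LYP-D3(BJ)/def2-SVP in the gas phase that comes to 22.5 kcal/mol.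

The other question is where the count starts. The two molecules form a complex, and from there the step shows a barrier in electronic energy above the complex of the two partners at ωB97M-V/def2-TZVP//B3LYP-D3(BJ)/def2-SVP in the gas phase that comes to 11.0 kcal/mol. The corresponding free energy is a barrier in free energy (low modes after Grimme, 1 M) above the complex of the two partners at ωB97M-V/def2-TZVP//B3LYP-D3(BJ)/def2-SVP in the gas phase that comes to 13.6 kcal/mol.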